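`CS[C:1]([O:2][CH2:5][C:9](C)=[CH2:8])=[S:4]`

Note to self, structures first. C1 carries the methylthio group, a double bond to S4 and a single bond to O2. O2 leads to the methylene C5, and C5 sits on C9, which bears a methyl group and a double bond to the terminal methylene C8.

`CS[C:1]([O:2][CH2:5][C:9](C)=[CH2:8])=[S:4]>>CS[C:1](=[O:2])[S:4][CH2:8][C:9](C)=[CH2:5]`

S4-C8 forms and O2-C5 breaks. C1-O2 rises to a double bond, S4-C1 drops to a single bond, C5-C9 rises to a double bond, and C9-C8 drops to a single bond.

The step drawn here, read from left to right, is a concerted [3,3] rearrangement of an O-allylic thiono compound to the S-allylic thiolo compound.

At the transition state the reacting atoms form a ring of six atoms, in a boat.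

Now the forecaster's thinking. The forecaster reasoned that trading a carbon-sulfur double bond for a carbon-oxygen double bond would be strongly favorable. It expected the swap of an oxygen-carbon single bond for a sulfur-carbon single bond to cost some energy, but it judged that cost to be smaller than the gain in the double bond. The forecaster concluded that the step should run clearly downhill. For the climb, the forecaster reasoned that a chair path should need only mild heating. It argued that the boat should pay for eclipsing along the forming and breaking bonds. It thought the long carbon-sulfur bonds would keep the ring flexible, and it judged the boat penalty to be moderate.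

Before any energy, the convention: unless something else is named, an energy here is an electronic energy at ωB97M-V/def2-TZVP on geometries from B3LYP-D3(BJ)/def2-SVP in the gas phase, and a barrier is counted from the reactant at its lowest located minimum.

The boat saddle point carries a barrier in electronic energy above the reactant at its lowest located minimum at ωB97M-V/def2-TZVP//B3LYP-D3(BJ)/def2-SVP in the gas phase that comes to 31.9 kcal/mol. On the height of the climb, the blind forecast of 30.0 kcal/mol for the barrier in electronic energy above the reactant at its lowest located minimum at ωB97M-V/def2-TZVP//B3LYP-D3(BJ)/def2-SVP in the gas phase was 1.9 kcal/mol too low, which counts as a hit.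

Now up the ladder of energy kinds. With zero-point energy included, the calculation reaches a barrier in electronic energy with zero-point energy above the reactant at its lowest located minimum at ωB97M-V/def2-TZVP//B3LYP-D3(BJ)/def2-SVP in the gas phase that comes to 30.2 kcal/mol. Enthalpy brings a barrier in enthalpy above the reactant at its lowest located minimum at ωB97M-V/def2-TZVP//B3LYP-D3(BJ)/def2-SVP in the gas phase that comes to 30.1 kcal/mol. The next rung is a barrier in free energy (harmonic, 1 atm) above the reactant at its lowest located minimum at ωB97M-V/def2-TZVP//B3LYP-D3(BJ)/def2-SVP in the gas phase that comes to 31.1 kcal/mol.

The Grimme treatment gives each vibration an entropy between that of a harmonic oscillator and that of a free rotor, the softer the vibration the closer to the rotor, and it keeps zero-point energy and enthalpy harmonic.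

That treatment brings a barrier in free energy (low modes after Grimme, 1 atm) above the reactant at its lowest located minimum at ωB97M-V/def2-TZVP//B3LYP-D3(BJ)/def2-SVP in the gas phase that comes to 30.5 kcal/mol. The other standard state gives a barrier in free energy (harmonic, 1 M) above the reactant at its lowest located minimum at ωB97M-V/def2-TZVP//B3LYP-D3(BJ)/def2-SVP in the gas phase that comes to 31.1 kcal/mol. With the Grimme treatment on that standard state comes a barrier in free energy (low modes after Grimme, 1 M) above the reactant at its lowest located minimum at ωB97M-V/def2-TZVP//B3LYP-D3(BJ)/def2-SVP in the gas phase that comes to 30.5 kcal/mol.

From where is the climb counted? A second starting point brings a barrier in electronic energy above the minimum at the reactant end of the path at ωB97M-V/def2-TZVP//B3LYP-D3(BJ)/def2-SVP in the gas phase that comes to 31.9 kcal/mol.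

Now where the step leads. The path ends with a reaction energy of -10.7 kcal/mol in electronic energy between the minima at the two ends of the path at B3LYP-D3(BJ)/def2-SVP in the gas phase. Next comes a reaction energy of -12.1 kcal/mol in electronic energy between the minima at the two ends of the path at ωB97M-V/def2-TZVP//B3LYP-D3(BJ)/def2-SVP in the gas phase. The calculation also has a reaction energy of -14.6 kcal/mol in electronic energy between the separate, relaxed molecules of the two sides at ωB97M-V/def2-TZVP//B3LYP-D3(BJ)/def2-SVP in the gas phase. The blind forecast of -17.0 kcal/mol for the reaction energy in electronic energy between the separate, relaxed molecules of the two sides at ωB97M-V/def2-TZVP//B3LYP-D3(BJ)/def2-SVP in the gas phase was 2.4 kcal/mol too low.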